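Let us start with what we have drawn on the board, `CCC/[CH:3]=[CH:4]/[O:7][CH2:1][CH:8]=[CH2:5]`. O7 sits in the middle. On one side it carries the methylene C1, which is joined to C8, and C8 is double-bonded to the terminal methylene C5. On the other side O7 is bonded to C4, which is double-bonded to C3, and C3 carries a propyl chain. Two alkenes, then, held apart by an oxygen and a methylene.

Now we write the product beside it, `CCC[C@H:3]([CH2:5][CH:8]=[CH2:1])[CH:4]=[O:7]`. C3 is a stereocentre bearing the propyl chain, the aldehyde carbon C4 and the methylene C5. Reading one drawing against the other, C3-C5 forms and O7-C1 breaks. C4-O7 rises to a double bond and C1-C8 rises to a double bond, while C3-C4 drops to a single bond and C8-C5 drops to a single bond. At the saddle point the reacting atoms form a ring of six atoms, and the optimised structure has it as a boat. The saddle point and the minima on both sides of it were optimised at B3LYP-D3(BJ)/def2-SVP; at every other level we keep those structures and only evaluate the energy again.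

What do we want to know? How high is the barrier at the level of the geometries? What number does each of the other levels attach to this same step? And how large is each shift against the starting level?

A word on bookkeeping before any energy goes on the board: unless something else is named, an energy here is an electronic energy at B3LYP-D3(BJ)/def2-SVP in the gas phase, and a barrier is counted from the reactant at its lowest located minimum.

For the climb from the ether to the boat, the calculation finds a barrier of 30.7 kcal/mol in electronic energy above the reactant at its lowest located minimum at B3LYP-D3(BJ)/def2-SVP in the gas phase. We go through the other levels by name. The next entry is a barrier of 32.2 kcal/mol in electronic energy above the reactant at its lowest located minimum at B3LYP/6-31G(d)//B3LYP-D3(BJ)/def2-SVP in the gas phase. Below it we write a barrier of 33.5 kcal/mol in electronic energy above the reactant at its lowest located minimum at B3LYP/def2-SVP//B3LYP-D3(BJ)/def2-SVP in the gas phase. Then comes a barrier of 32.8 kcal/mol in electronic energy above the reactant at its lowest located minimum at PBE0-D3(BJ)/def2-TZVP//B3LYP-D3(BJ)/def2-SVP in the gas phase. The two remaining entries are a barrier of 38.1 kcal/mol in electronic energy above the reactant at its lowest located minimum at ωB97X-D/def2-SVP//B3LYP-D3(BJ)/def2-SVP in the gas phase and a barrier of 36.9 kcal/mol in electronic energy above the reactant at its lowest located minimum at ωB97X-D/def2-TZVP//B3LYP-D3(BJ)/def2-SVP in the gas phase.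

Now the shifts, in the same sequence of levels. In electronic energy in the gas phase, the change from B3LYP-D3(BJ)/def2-SVP to B3LYP/6-31G(d)//B3LYP-D3(BJ)/def2-SVP raises the barrier, counted from the reactant at its lowest located minimum, by 1.6 kcal/mol. In electronic energy in the gas phase, the change from B3LYP-D3(BJ)/def2-SVP to B3LYP/def2-SVP//B3LYP-D3(BJ)/def2-SVP raises the barrier, counted from the reactant at its lowest located minimum, by 2.8 kcal/mol. In electronic energy in the gas phase, the change from B3LYP-D3(BJ)/def2-SVP to PBE0-D3(BJ)/def2-TZVP//B3LYP-D3(BJ)/def2-SVP raises the barrier, counted from the reactant at its lowest located minimum, by 2.1 kcal/mol. In electronic energy in the gas phase, the change from B3LYP-D3(BJ)/def2-SVP to ωB97X-D/def2-SVP//B3LYP-D3(BJ)/def2-SVP raises the barrier, counted from the reactant at its lowest located minimum, by 7.4 kcal/mol. In electronic energy in the gas phase, the change from B3LYP-D3(BJ)/def2-SVP to ωB97X-D/def2-TZVP//B3LYP-D3(BJ)/def2-SVP raises the barrier, counted from the reactant at its lowest located minimum, by 6.2 kcal/mol.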